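From the drawing `C[C:1](=[CH2:5])[O:7][CH2:2]/[CH:6]=[CH:8]/c1cccc(Cl)c1>>C[C:1]([CH2:5][C@@H:8](c1cccc(Cl)c1)[CH:6]=[CH2:2])=[O:7]` the forecaster reasoned that the boat-shaped ring of six reacting atoms would be less favourable than a chair.

As drawn, from left to right, this step is a Claisen-type [3,3]-sigmatropic rearrangement of an allyl vinyl or allyl aryl ether, sulfide or amine.

What changes in the drawing? O7-C2 breaks and C5-C8 forms. C1-O7 rises to a double bond, and so does C2-C6, while C5-C1 and C6-C8 each drop to a single bond. The methyl group stands on C1 and the aryl group stands on C8.

How high should the climb be? The forecaster expected the methyl group on C1 to lower the barrier slightly by releasing electrons into the developing carbonyl. Forming a bond at the aryl-bearing C8 should add to the cost in the boat. The forecaster concluded that the barrier would stand above the value for a chair.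

What should the saddle point look like? The forecaster reasoned that the aryl group would stabilise partial radical or cationic character at C8 as O7-C2 loosens. It expected that breaking bond to stretch before C5-C8 had formed to any great degree. The same aryl group should push C5-C8 longer. The forecaster concluded that the forming bond would still be long and the breaking bond only moderately stretched, and that the saddle point would therefore come before the midpoint of the reaction and count as early.

Now the height of the climb. For the energies, unless something else is named, barriers are counted from the minimum at the reactant end of the path and given in electronic energy, in the gas phase, at ωB97M-V/def2-TZVP//B3LYP-D3(BJ)/def2-SVP. The transition state computed for this step is a boat; the chair lies lower in energy. A surrounding medium is one thing to check: at B3LYP-D3(BJ)/def2-SVP, in electronic energy, a conductor-like polarizable continuum model of acetonitrile in place of the gas phase lowers the barrier, counted from the reactant at its lowest located minimum, by 1.7 kcal/mol. A second medium gives this: at B3LYP-D3(BJ)/def2-SVP, in electronic energy, the SMD (solvation model based on density) continuum model of toluene in place of the gas phase moves the barrier, counted from the reactant at its lowest located minimum, by 0.2 kcal/mol: the two values count as about the same. Then comes the choice of method: one set of structures, the saddle point and the minima on both sides as optimised at B3LYP-D3(BJ)/def2-SVP, gives a barrier in electronic energy above the minimum at the reactant end of the path in the gas phase of 28.4 kcal/mol at B3LYP-D3(BJ)/def2-SVP, 31.8 kcal/mol at B3LYP/6-31G(d), 36.5 kcal/mol at M06-2X/def2-TZVP, 34.5 kcal/mol at ωB97X-D/def2-TZVP and 34.8 kcal/mol at ωB97M-V/def2-TZVP. The blind forecast of 31.0 kcal/mol for the barrier in electronic energy above the minimum at the reactant end of the path at ωB97M-V/def2-TZVP//B3LYP-D3(BJ)/def2-SVP in the gas phase turned out 3.8 kcal/mol too low. The step as a whole comes with a reaction energy of -16.0 kcal/mol in electronic energy between the minima at the two ends of the path at ωB97M-V/def2-TZVP//B3LYP-D3(BJ)/def2-SVP in the gas phase.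

What kind of path is it, and what do the two bonds measure at its saddle point? The path runs in one stage, and the saddle point carries a single imaginary frequency of 381i cm-1. For the new carbon-carbon bond, the optimised structures have C5-C8 at 1.56 Å at the product end of the path and C5-C8 at 2.44 Å at the transition state. The forecast of 2.35 Å for C5-C8 turned out 0.09 Å too short, which counts as a hit. The carbon-oxygen bond that breaks has O7-C2 at 1.42 Å at the reactant end of the path and O7-C2 at 2.01 Å at the transition state. For this bond, the forecast of 1.95 Å for O7-C2 turned out 0.06 Å too short, which counts as a hit.

How far have the bonds come at the saddle point? For this question, by bond order is meant the Wiberg bond order in the IAO basis, by charge the IAO charge, at B3LYP-D3(BJ)/def2-SVP. The saddle point has C5-C8 with a bond order of 0.27 at the transition state and O7-C2 with a bond order of 0.36. The ring also has C1-O7 with a bond order of 1.40 and C2-C6 with a bond order of 1.45. Then come C5-C1 with a bond order of 1.47 and C6-C8 with a bond order of 1.44. C5-C8 has made 28% of its change in bond order, and O7-C2 has made 62% of its change in bond order. The two forming and breaking bonds have made 45% of their change in bond order on average. The blind forecast that the transition state would be early does not hold: the saddle point is central.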